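The bonds that have to be made and broken are all marked by the atom labels of this reaction: `N#C[C:4]1=[C:8](C#N)[C@@:1]2(c3ccccn3)[CH:9]=[CH:5][C@@H:7]1[CH2:11][CH2:2]2>>N#C[c:4]1[c:8](C#N)[c:1](-c2ccccn2)[cH:9][cH:5][cH:7]1.[CH2:11]=[CH2:2]`. As drawn, from left to right, this step is a retro-Diels-Alder loss of an alkene from a bicyclooctadiene to an arene. The reactant is a bicycle with two bridgehead carbons, C1 and C7, joined by three bridges of two carbons each. One bridge is C8 and C4, linked by a drawn double bond, and each of these atoms carries a cyano group. Another is C9 and C5, also linked by a drawn double bond, and each of these atoms carries one hydrogen. The remaining bridge is saturated: the methylene carbons C2 and C11, joined by a single bond. C1 is a quaternary carbon and bears the pyridine ring, attached through the ring carbon next to the pyridine nitrogen. C7 bears one hydrogen. Each ring of the bicycle has six members. Two bonds break: C1-C2 and C7-C11. These are the two bonds that tie the saturated bridge to the bridgeheads. No pair of atoms that starts unbonded ends up bonded, and what is made is bond order along existing bonds. C11-C2 rises to a double bond, and C2 and C11 depart as ethene. C1-C8, C1-C9, C4-C7 and C7-C5 are drawn single in the reactant and gain double-bond character. C8-C4 and C5-C9 are drawn double in the reactant and end as bonds of a new ring. That new ring is a benzene ring made up of C1, C8, C4, C7, C5 and C9, with C1 now linking it directly to the pyridine ring. On geometries from B3LYP-D3(BJ)/def2-SVP throughout: electronic energies in the gas phase, with barriers from the reactant at its lowest located minimum. 27.6 kcal/mol at B3LYP-D3(BJ)/def2-SVP, 25.3 kcal/mol at B3LYP-D3(BJ)/def2-TZVP: this step's barrier moves by -2.3 kcal/mol between the two. Of its class 78 steps are computed alike: for them that move has a median of -2.5 kcal/mol, and eight of ten lie between -2.8 kcal/mol and -2.1 kcal/mol: this step lies inside that span. In eight of ten or more of these steps the class's median, added to the barrier at B3LYP-D3(BJ)/def2-SVP, gave the barrier at B3LYP-D3(BJ)/def2-TZVP to within 0.4 kcal/mol: on a next step of the class computed alike allow for that much. This step's own sum, 25.1 kcal/mol, misses its barrier at B3LYP-D3(BJ)/def2-TZVP by 0.2 kcal/mol: within the allowance. This step's barrier is better taken from ωB97M-V/def2-TZVP, which on the same geometries gives 34.8 kcal/mol.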